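`CC(=O)O/[CH:8]=[CH:6]/[CH:4]=[CH2:7].C/[CH:1]=[CH:3]/C#N`

Both reactions bring together the same alkene and the same kind of carbon chain. The alkene `C/[CH:1]=[CH:3]/C#N` has a methyl group on C1 and a cyano group on C3. It meets a diene whose four carbons run C7, C4, C6, C8. Two bonds form, C7-C3 and C8-C1, and the reacting atoms make a ring of six atoms at a transition state that is exo in both reactions. On the way to the product, C4-C6 rises to a double bond, while C7-C4, C6-C8 and C3-C1 each drop to a single bond.

What differs between the two? The one change is the group on C8. The diene `[CH2:7]=[CH:4]/[CH:6]=[CH:8]/OC(C)=O` carries an acetoxy group there, and the diene `[CH2:7]=[CH:4]/[CH:6]=[CH:8]/OC` carries a methoxy group. In each, oxygen is the atom joined to C8. The change therefore sits directly on a reacting atom, the carbon where the new bond C8-C1 forms. What does this exchange do to the barrier, and what differs at the transition state?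

The barrier comes next. For the energies, what follows is electronic energy at ωB97M-V/def2-TZVP on geometries from B3LYP-D3(BJ)/def2-SVP in the gas phase wherever nothing else is named, with each barrier counted from the separated molecules. Going from the methoxy member to the acetoxy member lowers the barrier in electronic energy above the separated molecules at ωB97M-V/def2-TZVP//B3LYP-D3(BJ)/def2-SVP in the gas phase by 1.9 kcal/mol, from 21.8 kcal/mol to 19.9 kcal/mol.

Now the transition states themselves. By bond order is meant the Wiberg bond order in the IAO basis, by charge the IAO charge, at B3LYP-D3(BJ)/def2-SVP. Where on the path does each one stand? In the calculation, the transition state is early in both members.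

The change sits on C8, and the bond to ask about next is C8-C1. How far has it come in each member? And how far has C7-C3, at the other end of the forming ring? What charges sit on C7, C3 and C1? The two members are about the same in the share of its change in bond order that C7-C3 has made, the share of its change in bond order that C8-C1 has made, the charge on C7, the charge on C3 and the charge on C1, all at the transition state.

What charge sits on C8, the atom that carries the group? The calculation finds that the charge on C8 at the transition state of the methoxy member, 0.09 e, is more positive than that at the transition state of the acetoxy member, 0.06 e.

Where does the step end? The ring closes to `CC(=O)O[C@H]1C=CC[C@H](C#N)[C@H]1C` in the acetoxy member and to `CO[C@@H]1C=CC[C@@H](C#N)[C@@H]1C` in the methoxy member. For these two products, the reaction energy in electronic energy between the separate, relaxed molecules of the two sides at ωB97M-V/def2-TZVP//B3LYP-D3(BJ)/def2-SVP in the gas phase for the acetoxy member, -46.1 kcal/mol, is lower than that for the methoxy member, -40.9 kcal/mol.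

One question remains: what do the barriers come to at the level of the geometries? The barrier in electronic energy above the separated molecules at B3LYP-D3(BJ)/def2-SVP in the gas phase for the methoxy member, 16.0 kcal/mol, is higher than that for the acetoxy member, 13.8 kcal/mol.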